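Which bond forms here, and which one breaks? Read the step, which starts from an arylpalladium complex carrying a thienyl group on boron: `[Pd+:4]([c:3]1c(Oc2cnc3c(cccc3)c2)ncc(c1)NS(=O)(=O)c1cccc(c1)C)(<-[P:5](C)(C)C)<-[OH:1][B-:6]([c:2]1sccc1)(O)O>>[Pd:4](<-[P:5](C)(C)C)(<-[OH:1][B:6](O)O)([c:3]1c(ncc(NS(=O)(=O)c2cc(C)ccc2)c1)Oc1cc2ccccc2nc1)[c:2]1sccc1`. Pd4-C2 forms and C2-B6 breaks. As drawn, the step is a transmetalation from a bound boronate.

Pd4 carries O1, P5 and C3, and C3 belongs to a pyridine ring with a quinolinyloxy group on the neighbouring ring carbon and a tolylsulfonyl amino group elsewhere on that ring. P5 belongs to trimethylphosphine. C2 already touches Pd4 at the start, though the drawing shows no bond between the two. B6 carries a negative charge in the drawing and holds O1, two other hydroxy groups and C2 of the thiophene ring. The origin of energies and geometries is OrbMol v2 (a neural network potential).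

The forecaster, given the drawing alone, read palladium as a cationic square-planar centre with C3 opposite O1 and P5 opposite C2, and reasoned that the hydroxy bridge already held the boronate in place, with no ligand needing to leave, which promised a modest barrier. The electron-rich thienyl ipso carbon looked like a good nucleophile toward an electrophilic metal, and the anionic tetrahedral boron had its carbon bond already weakened, both pointing to an early, low saddle point. Against that, C2 had to enter opposite a strongly donating phosphine that resisted a short bond, and the four-membered ring of palladium, oxygen, boron and carbon carried strain. The electron-poor pyridyl group with its sulfonamide kept the metal electrophilic, which the forecaster counted as a slight help. At the transition state the forecaster pictured C2 bridging palladium and boron, with the forming bond almost complete and the breaking bond stretched as boron moved toward trigonal geometry. The end looked strongly downhill, with a neutral diorganopalladium, the charge separation gone and a full metal-carbon bond gained, offset in part by the weak hold of O1 on neutral boric acid.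

Now follow the migrating carbon through the calculation. Pd4-C2 is 2.37 Å in the first minimum, 2.11 Å at the saddle and 2.05 Å in the second minimum. C2-B6 is 1.66 Å in the first minimum and 2.03 Å at the transition state. At the transition state C2 stands opposite P5, and O1 opposite C3. Set the forecast beside those bonds. On the forming bond at the saddle point the forecaster said 2.22 Å, which is 0.11 Å too long. The guess of 1.90 Å for the breaking bond at the saddle point came out 0.13 Å too short.

The rest of the centre moves along with them. Pd4-C3 runs from 1.99 Å in the first minimum to 1.98 Å at the saddle and to 1.97 Å in the second minimum. Pd4-P5 stands at 2.28 Å at the transition state, against 2.23 Å in the first minimum and 2.32 Å in the second minimum. Boron tells its own part of the story. In the first minimum B6-O1 is 1.55 Å, at the transition state 1.48 Å, in the second minimum 1.40 Å. The sum of the three oxygen-boron-oxygen angles at B6 reads 345° in the transition structure, against 329° in the first minimum and 360° in the second minimum.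

A word on the numbers before the energies. The potential stands in for ωB97M-V with def2-TZVPD. Keep the frame in mind as well. This is one step of the cycle, from a complex treated as formed. Now the energies. Barriers start from the starting form, in gas-phase electronic energy, except where stated. The step crosses a barrier of 7.4 kcal/mol in electronic energy and a barrier of 7.7 kcal/mol in free energy at 298 K, low modes after Grimme. A single starting conformer underlies the barrier. For the barrier in electronic energy the guess came to 9.0 kcal/mol, 1.6 kcal/mol too high. Counted from the start, the final form is 9.5 kcal/mol lower in electronic energy. In free energy at 298 K the end lies at -9.0 kcal/mol against the start. The second minimum sits behind a return barrier of 16.9 kcal/mol in electronic energy. On end minus start in electronic energy the forecaster gave -20.0 kcal/mol, which is 10.5 kcal/mol too low.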